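An oxirane hanging on a ketene: the forecaster thought of a ring expansion as soon as it saw the two structures. I want to retrace that reasoning, so I lay out the structures for myself.

The reactant is `C[C:2]1([C:4](C)=[C:3]=O)O[CH2:5]1`. C2 and C5 sit in a three-membered ring with one oxygen. C2 carries a methyl group and C4. C4 carries a methyl group too and is double-bonded to C3, the carbon that bears the ketene oxygen. The product is `C[C:2]1=[C:4](C)[C:3](=O)[CH2:5]O1`, a five-membered ring with one oxygen in it. I compare the two drawings. C5-C2 breaks. C5-C3 forms. C3-C4 drops to a single bond. C2-C4 rises to a double bond. The oxygen stays bonded to both C2 and C5. The reacting atoms C2, C4, C3 and C5 make a ring of four at the saddle point.

Now the forecaster's argument. The forecaster reasoned that the product would be much the more stable side, since a small ring and a cumulated ketene are traded for a conjugated five-membered ring. It thought of the step as an alkyl shift onto an electrophilic carbon, with C3 expected to accept the migrating methylene group readily. The forecaster argued that the ring bond would be willing to give, and that the oxygen and the methyl groups should steady any positive character at C5 and C2. Against this, the forecaster judged that cutting the carbon-carbon bond of an oxirane should be demanding, and that the reach from C5 to C3 would be awkward. It concluded that the barrier should be neither trivial nor prohibitive. On geometry, the forecaster expected C5-C2 to be moderately stretched and C5-C3 to be still long. The forecaster pictured both bonds as partly changed, so it guessed a central transition state.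

I turn to the calculation, geometry before energy. The saddle point shows 1.84 Å for C5-C2 and 2.14 Å for C5-C3 at the transition state. To ask what these lengths mean for the bonding I need a convention: charges are IAO charges and bond orders are Wiberg bond orders in the IAO basis, at B3LYP-D3(BJ)/def2-SVP on the data set's geometries. The calculation gives a bond order of 0.49 for C5-C2 at the transition state and a bond order of 0.32 for C5-C3. On how much each has changed: C5-C2 has made 49% of its change in bond order, and C5-C3 has made 33% of its change in bond order. For the pair: the two forming and breaking bonds have made 41% of their change in bond order on average. The two bonds that only change order come next, and the calculation gives a bond order of 1.48 for C3-C4 and a bond order of 1.16 for C2-C4. I check the charges as well and find C5 with a charge of -0.18 e, C3 with a charge of 0.38 e and C2 with a charge of 0.32 e.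

How high is the saddle point? A convention again: unless something else is named, an energy here is an electronic energy at B3LYP-D3/TZVP in the gas phase, and a barrier is counted from the reactant as the data set optimised it on its own. Bond orders and charges are ours, at B3LYP-D3(BJ)/def2-SVP on the geometries of the RGD1 data set; the energies are that set's own, at B3LYP-D3/TZVP; the set assigned the saddle point to this reaction with a trained classifier, and it reports no path followed from it at a DFT level. The data set lists this step in the opposite direction: the side told here as the reactant is the one that it lists as the product, and the barrier told here is counted from the data set's own energies of the saddle point and of that side. With that in place, the calculation gives a barrier in electronic energy at B3LYP-D3/TZVP in the gas phase (above the reactant as the data set optimised it on its own) that comes to 43.1 kcal/mol. For the balance between the two sides it gives a -39.7 kcal/mol reaction energy in electronic energy at B3LYP-D3/TZVP in the gas phase (between the molecules of the two sides, each as the data set optimised it on its own). The way back faces an 82.8 kcal/mol reverse barrier in electronic energy at B3LYP-D3/TZVP in the gas phase (above the product as the data set optimised it on its own).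

I go through the items one at a time. On the breaking bond: the blind forecast of 2.02 Å for C5-C2 at the transition state is 0.18 Å longer than the calculated value. On the forming bond: the forecast of 2.15 Å for C5-C3 is 0.01 Å longer than the calculated value and counts as a hit. On the character of the saddle point: the blind forecast that the transition state would be central holds: this is a central transition state. On the barrier: the blind forecast of 29.0 kcal/mol for the barrier in electronic energy at B3LYP-D3/TZVP in the gas phase (above the reactant as the data set optimised it on its own) lies 14.1 kcal/mol under the calculated value.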